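`CC(C)[C:5]([C:8]1=[C:4]([CH3:9])CCC1)=[O:7]>>CC(C)/[C:5](=[C:8]1\CCC[C:4]1=[CH2:9])[OH:7]`

`c1ccc([C:5]([C:8]2=[C:4]([CH3:9])CCC2)=[O:7])cc1>>c1ccc(/[C:5](=[C:8]2\CCC[C:4]2=[CH2:9])[OH:7])cc1`

Read from left to right, both reactions drawn here are of one class: each is a [1,5] sigmatropic shift of hydrogen from a methyl group, cis to the carbonyl group, to the oxygen of an enone or enal, giving a dienol.

Both reactions share one reacting framework. Each reactant is a ketone whose carbonyl carbon is attached to a cyclopentene ring, and the neighbouring alkene carbon of that five-membered ring carries a methyl group. In the labelled drawings, C5 is the carbonyl carbon and O7 its oxygen. C5 is bonded to the ring carbon C8, C8 is double-bonded to the ring carbon C4, and C4 bears the methyl carbon C9, which holds H9. The same named atoms react in the isopropyl member and in the phenyl member. H9-C9 breaks and H9-O7 forms. Along the chain between C9 and O7, C9-C4 rises to a double bond, C4-C8 drops to a single bond, C8-C5 rises to a double bond, and C5-O7 drops to a single bond. The one group that differs is bonded directly to C5: an isopropyl group in the isopropyl member, a phenyl group in the phenyl member. C5 belongs to the reacting chain and keeps the same three neighbours throughout. Each product has a methylene end, C9, on the ring carbon C4, and C8 is double-bonded to C5, which bears the hydroxyl oxygen O7 and the varied group.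

Both members' barriers are counted from the reactant at its lowest located minimum; one set of geometries, from B3LYP-D3(BJ)/def2-SVP, serves both levels; the kind of energy and the medium stay the same throughout: electronic energy, in the gas phase; no lower barrier is named where the two lie within 1.0 kcal/mol.

The barriers at B3LYP/def2-SVP are 29.5 kcal/mol for the isopropyl member and 28.0 kcal/mol for the phenyl member; between the two lies a gap of 1.5 kcal/mol, the phenyl member being the lower.

At B3LYP-D3(BJ)/def2-SVP the barrier is 29.2 kcal/mol for the isopropyl member and 28.2 kcal/mol for the phenyl member; the gap, 1.0 kcal/mol, is too close to call.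

Going from B3LYP/def2-SVP to B3LYP-D3(BJ)/def2-SVP, the barrier of the isopropyl member moves by -0.3 kcal/mol, that of the phenyl member by +0.2 kcal/mol; the phenyl member's barrier less the isopropyl member's makes a gap of -1.5 kcal/mol before the change and of -1.0 kcal/mol after, a move of 0.5 kcal/mol.

With 93 pairs of 86 reactions of this class counted, a gap moves by 0.2 kcal/mol in the median where a barrier moves by 0.3 kcal/mol (sizes alone), and by 0.3 kcal/mol or less in eight pairs of ten; among the 40 pairs with a called gap at B3LYP/def2-SVP the order is the same at B3LYP-D3(BJ)/def2-SVP for 31, the other way round for none and too close to call for 9; this pair is one of those counted.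

Should a further pair of this class come up, the estimate of the gap at B3LYP-D3(BJ)/def2-SVP is the gap at B3LYP/def2-SVP, to within 0.3 kcal/mol in eight cases of ten; the barriers themselves move somewhat further: 0.3 kcal/mol in the median against 0.2 kcal/mol, less than twice as far; these numbers leave aside how near either level comes to the truth.

For this pair the gap's move is 0.5 kcal/mol: beyond the 0.3 kcal/mol that covers eight cases of ten; the phenyl member has the lower barrier at B3LYP/def2-SVP; at B3LYP-D3(BJ)/def2-SVP the two are too close to call.

How often such an estimate holds was counted on some computed cases of the class; for further cases it may hold less often.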